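Notes to self, starting from the drawing: `CC(=O)N(C)[c:8]1[cH:5][cH:4][c:12]([O:3][CH2:9][CH:10]=[CH2:1])[cH:6][cH:7]1>>CC(=O)N(C)[C:8]1=[CH:5][C@@H:4]([CH2:1][CH:10]=[CH2:9])[C:12](=[O:3])[CH:6]=[CH:7]1`. On the left, O3 sits on the ring carbon C12 and carries the allyl chain: C9 is the methylene bound to oxygen, C10 the middle carbon, C1 the methylene end of the double bond. C4 is a ring carbon next to C12 and bears a hydrogen. C8, para to C12, carries an amide nitrogen with a methyl group and an acetyl group on it.

Comparing the two sides, C4-C1 forms and O3-C9 breaks. C12-O3 rises to a double bond, so C12 becomes a ketone carbon. C9-C10 rises to a double bond and C10-C1 drops to a single bond, so the allyl chain now hangs from C4. C4 keeps its hydrogen. In the ring, C4-C12, C4-C5, C12-C6 and C8-C7 drop to single bonds, while C5-C8 and C7-C6 rise to double bonds.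

The step drawn here, read from left to right, is a Claisen-type [3,3]-sigmatropic rearrangement of an allyl vinyl or allyl aryl ether, sulfide or amine. The saddle point in the calculation has a chair shape.

How high is that saddle point? How far does the number move when the method changes on the same geometries? Where does the step end?

Convention for these notes: here the level is ωB97M-V/def2-TZVP//B3LYP-D3(BJ)/def2-SVP in the gas phase, energies are told in electronic energy and a barrier is measured from the reactant at its lowest located minimum, save where something else is named. The calculation gives a barrier that comes to 41.7 kcal/mol in electronic energy above the reactant at its lowest located minimum at ωB97M-V/def2-TZVP//B3LYP-D3(BJ)/def2-SVP in the gas phase.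

Now the other levels, side by side. Keeping the structures of the saddle point and of the minima on both sides as B3LYP-D3(BJ)/def2-SVP gave them, the barrier in electronic energy above the reactant at its lowest located minimum in the gas phase is 35.9 kcal/mol at B3LYP-D3(BJ)/def2-SVP, 33.9 kcal/mol at B3LYP-D3(BJ)/def2-TZVP, 43.0 kcal/mol at M06-2X/6-31G(d) and 41.7 kcal/mol at ωB97M-V/def2-TZVP.

Taking the shifts in turn, with B3LYP-D3(BJ)/def2-SVP as the reference, B3LYP-D3(BJ)/def2-TZVP//B3LYP-D3(BJ)/def2-SVP gives a barrier, counted from the reactant at its lowest located minimum, that is 2.0 kcal/mol lower, in electronic energy in the gas phase. Next in line, with B3LYP-D3(BJ)/def2-SVP as the reference, M06-2X/6-31G(d)//B3LYP-D3(BJ)/def2-SVP gives a barrier, counted from the reactant at its lowest located minimum, that is 7.1 kcal/mol higher, in electronic energy in the gas phase.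

Now where the step leads. The step ends with a reaction energy of 11.9 kcal/mol in electronic energy between the minima at the two ends of the path at B3LYP-D3(BJ)/def2-SVP in the gas phase. The path shows a reaction energy of 10.3 kcal/mol in electronic energy between the minima at the two ends of the path at ωB97M-V/def2-TZVP//B3LYP-D3(BJ)/def2-SVP in the gas phase.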